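The labelled reaction `C/[C:1](N)=[CH:3]/[C:2](C)=[C:9](\C)N>>C[C:1]1(N)[CH:3]=[C:2](C)[C:9]1(C)N` places a methyl group and an amino group on each of the two terminal carbons, C1 and C9. C2, the neighbour of C9, carries one methyl group, and C3, which stands between C1 and C2, carries one hydrogen. In the open chain as drawn, C1 and C3 share a double bond, C2 and C9 share a double bond, and a single bond joins C3 to C2. In the drawn product C9-C1 is a new bond, so a four-membered ring of C1, C3, C2 and C9 closes. C2-C3 rises to a double bond, while C9-C2 and C1-C3 each drop to a single bond.

From these structures one would expect a thermal four-electron electrocyclic closure. The forecaster reasoned that it would pass through one cyclic transition state in a single stage. The forecaster argued that both amino groups would lose their conjugation on reaching saturated ring carbons. It also expected a cost from the four-membered ring and its two fully substituted carbons. The closure was therefore expected to run uphill. The forecaster reasoned that an uphill step would have a late transition state. The forecaster thought that the barrier would join the intrinsic cost of such a closure to the energy cost of the step. It also expected some relief as the termini rotated outward, and it thought that the amino groups would soften the orbital demands of the cyclic transition state.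

The discussion now keeps to the one step and to what the calculation gives along it. Barriers are counted from the minimum at the reactant end of the path; unless something else is named they are given in electronic energy, in the gas phase, at B3LYP-D3(BJ)/def2-SVP. For the bonds, by bond order is meant the Wiberg bond order in the IAO basis. The quantities to watch are the distance between the two terminal carbons and the bond order across it. 2% into the stretch of the path in which the bonds change, the electronic energy at B3LYP-D3(BJ)/def2-SVP in the gas phase stands at 29.1 kcal/mol above the minimum at the reactant end of the path; C9-C1 is 2.65 Å long (bond order 0.09).

Where along this stretch does the saddle point lie? The transition state comes at 55% of the stretch of the path in which the bonds change. The new carbon-carbon bond offers a second marker of position on the same stretch. C9-C1 is half changed at 59% of that stretch. The blind forecast that the transition state would be late does not hold: judged by how far the bond changes have come, the transition state is central.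

How high does the saddle point stand? The calculation yields a barrier in electronic energy above the minimum at the reactant end of the path at B3LYP-D3(BJ)/def2-SVP in the gas phase that comes to 44.7 kcal/mol. Beside it stands a barrier in electronic energy above the minimum at the reactant end of the path at ωB97M-V/def2-TZVP//B3LYP-D3(BJ)/def2-SVP in the gas phase that comes to 46.4 kcal/mol. As for the height of the climb, the blind forecast of 36.0 kcal/mol for the barrier in electronic energy above the minimum at the reactant end of the path at B3LYP-D3(BJ)/def2-SVP in the gas phase lies 8.7 kcal/mol under the calculated value.

Beyond the saddle point, the same distance and bond order are again what there is to look at. 97% into the stretch of the path in which the bonds change, the electronic energy at B3LYP-D3(BJ)/def2-SVP in the gas phase stands at 28.8 kcal/mol above the minimum at the reactant end of the path; C9-C1 is 1.71 Å long (bond order 0.83). At 97% of that stretch the path is not yet at its end: the energy there lies 10.3 kcal/mol above the minimum at the product end of the path. Next comes an 18.5 kcal/mol reaction energy in electronic energy between the minima at the two ends of the path at B3LYP-D3(BJ)/def2-SVP in the gas phase. The blind forecast that the path would run in one stage holds: the path runs in one stage.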